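Start with the groups that you can read off this drawing: `CO[C:9](=[CH2:2])[N-:4][N+:8]#[C:3]C>>CO[C:9]1=[N:4][N:8]=[C:3](C)[CH2:2]1`. The step drawn here, read from left to right, is a 1,5-electrocyclisation of an N-vinyl nitrile imine.

What sits on C9? You find a methoxy group, joined through its oxygen, and the methylene end C2, bound to C9 by a double bond. The third neighbour of C9 is N4, which carries a formal negative charge. Next to N4 stands N8, with a formal positive charge, so the two charges sit on neighbouring nitrogens and the molecule as a whole is neutral. And what lies beyond N8? A triple bond leads to C3, and C3 bears a methyl group.

Now read the reacting atoms as one open chain of five: C2, C9, N4, N8, C3. Its two ends are C2, which bears two hydrogens, and C3, which bears the methyl group. Are those two ends bonded on the left of the arrow? No, and on the right they are: C3-C2 forms.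

Which other bonds change as drawn? C9-C2 drops to a single bond. N4-C9 rises to a double bond. C3-N8 drops from a triple to a double bond. Does any bond of the chain break? None does: each atom stays bound to the neighbours it had. Count the pi bonds and you get three on the left, one in C9-C2 and two in C3-N8. On the right you get two, one in N4-C9 and one in C3-N8.

What is new in the product is its five-membered ring, closed by C3-C2, with the methylene C2 standing between C9 and C3 and no formal charge on either nitrogen.

B3LYP-D3(BJ)/def2-SVP for energies, geometries and harmonic frequencies alike, an ideal gas at 298.15 K and 1 atm; in this class one molecule passes through the saddle point, and barriers count from the reactant at its lowest located minimum. From electronic to Gibbs free energy a barrier adds three changes: zero-point energy, thermal enthalpy, and entropy times minus the temperature. This reaction's barrier: 15.6 kcal/mol in electronic energy, 15.8 kcal/mol in free energy; the correction is +0.2 kcal/mol. By itself the entropy term is +1.4 kcal/mol: on one molecule's way to the saddle point, translation and nearly all rotation stay as they were. 99 reactions of the class are counted: their median correction is +0.7 kcal/mol, and four of five run from -0.1 kcal/mol to +1.2 kcal/mol; here it lies inside that range. Among these reactions a correction of +0.7 kcal/mol brought the electronic barrier to the one in free energy, within a margin of 0.8 kcal/mol, in at least four cases in five. For this reaction the sum is 16.3 kcal/mol, the computed barrier 15.8 kcal/mol: a gap of 0.5 kcal/mol, inside the margin.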